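Bonds to make and break in `C[C:12]1=[CH:3][CH2:7][CH2:5][CH:1]=[C:9]1c1ccoc1.[CH2:6]=[CH2:4]>>C[c:12]1[cH:3][cH:7][cH:5][cH:1][c:9]1-c1ccoc1.[CH3:6][CH3:4]`: H7-C6 and H5-C4 form, H7-C7 and C5-H5 break. The step drawn here, read from left to right, is a transfer of two hydrogens from a dihydroarene to an alkene, drawn as one step. The dihydroarene is a six-membered carbon ring that runs C12, C3, C7, C5, C1, C9 and back to C12. C12 is double-bonded to C3 and C1 is double-bonded to C9, and the single bond C9-C12 joins these two double bonds. C7 and C5 are neighbouring methylene carbons lying between C3 and C1, each with two hydrogens; H7 is one of the pair on C7 and H5 is one of the pair on C5. C12 bears a methyl group, and C9 bears a furan ring, joined through a carbon that is not next to the furan oxygen. The alkene is ethene, with C6 double-bonded to C4 and two hydrogens on each carbon. H7 passes to C6, H5 passes to C4, and C6-C4 drops to a single bond. What is new on the ring side is a benzene ring: C7 and C5 each bear one hydrogen, and C7-C5 gains double-bond character, as do C7-C3, C5-C1 and C9-C12. The second product is ethane, with three hydrogens on each of C6 and C4. In the steps of this class two molecules meet at the saddle point; either barrier is a height above the separated molecules; energies, harmonic frequencies and geometries are from B3LYP-D3(BJ)/def2-SVP, each gas ideal, 1 atm, 298.15 K. To reach a free energy of activation the electronic barrier is corrected for zero-point energy, for thermal enthalpy and, through minus the temperature times its change, for entropy. The correction of +8.7 kcal/mol carries this step's electronic barrier, 23.9 kcal/mol, to the barrier in free energy, 32.6 kcal/mol. Two molecules become one unit at the saddle point, so free motion turns into vibration: the entropy term alone comes to +11.9 kcal/mol. 50 steps of the class are counted: their median correction is +8.7 kcal/mol, and four of five run from +8.4 kcal/mol to +9.8 kcal/mol; this step's correction lies inside that range. Once 8.7 kcal/mol was added, the electronic barrier came within the margin, 1.1 kcal/mol, of the barrier in free energy in at least four of five counted steps; estimate a further step likewise. Checked on this step itself: 32.6 kcal/mol from the rule, 32.6 kcal/mol from the calculation, a distance of 0.0 kcal/mol, inside the margin. B3LYP-D3(BJ)/def2-SVP puts this step's electronic barrier too low: on the same geometries ωB97M-V/def2-TZVP gives 35.6 kcal/mol.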